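The reactant `Clc1ccc([C@@H:2]2C[CH:6]=[CH:8][CH:1]=[CH:7]2)cc1` is a six-membered carbocycle that holds a conjugated diene and two saturated ring carbons. One of the saturated carbons is an unlabelled methylene group; the other is C2, which carries the hydrogen H2 and the para-chlorophenyl group. C2 is bonded to C7, and the diene runs from C7 through C1 and C8 to C6. C6 is in turn bonded to the ring methylene, which closes the ring back to C2. The carbon that holds H2 and the carbon at the remote end of the diene thus have the same methylene group as neighbour.

In the product `Clc1ccc([C:2]2=[CH:7][CH:1]=[CH:8][CH2:6]C2)cc1` the former H2 stands on C6, and C2 has become a ring carbon of the diene while it still carries the aryl group. The drawn structures fix the bookkeeping. H2-C2 breaks and H2-C6 forms. C2-C7 rises to a double bond, C7-C1 drops to a single bond, C1-C8 rises to a double bond, and C8-C6 drops to a single bond. The chlorine atom and the aryl ring are drawn alike on both sides of the arrow.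

Several things are open. Does the hydrogen pass from one carbon to the other in a single event, or does the path rest on the way? Where on the path does the transition state lie? How high is the barrier?

Two conventions are needed for the walk along the path: by bond order is meant the Wiberg bond order in the IAO basis, and what follows is electronic energy at B3LYP-D3(BJ)/def2-SVP in the gas phase wherever nothing else is named, with each barrier counted from the minimum at the reactant end of the path. On the question of a rest on the way, the path runs in one stage.

The walk starts near the reactant end, where the thing to look at is the distance of H2 from each of its two carbons. 5% into the stretch of the path in which the bonds change, the electronic energy at B3LYP-D3(BJ)/def2-SVP in the gas phase stands at 16.3 kcal/mol above the minimum at the reactant end of the path; H2-C6 is 2.10 Å long (bond order 0.04), H2-C2 is 1.13 Å long (0.85).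

The next thing to look for is the place of the saddle point. In the calculation, the transition state lies at 52% of the stretch of the path in which the bonds change, and judged by how far the bond changes have come, the transition state is central. How are the two bonds to H2 placed on the same scale? H2-C2 reaches half of its change at 50% of the stretch of the path in which the bonds change, and H2-C6 reaches half of its change at 55% of that stretch.

Beyond the saddle point the same two distances and bond orders are again what to read. 77% into the stretch of the path in which the bonds change, the electronic energy at B3LYP-D3(BJ)/def2-SVP in the gas phase stands at 26.2 kcal/mol above the minimum at the reactant end of the path; H2-C6 is 1.25 Å long (bond order 0.75), H2-C2 is 1.79 Å long (0.13).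

The height of the barrier remains. The path's own top corresponds to a 38.5 kcal/mol barrier in electronic energy above the minimum at the reactant end of the path at B3LYP-D3(BJ)/def2-SVP in the gas phase. A single-point energy on the same geometries yields a 41.1 kcal/mol barrier in electronic energy above the minimum at the reactant end of the path at ωB97M-V/def2-TZVP//B3LYP-D3(BJ)/def2-SVP in the gas phase.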